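Problem. Consider the step `[H]/[N:1]=[CH:6]/OC1CC1>>C1CC1[O+]=[C-:6][NH2:1]`, in which one hydrogen changes its partner inside a single molecule. How high is the barrier above the reactant, and how long are N1-H6 and C6-H6 at the transition state?

The data set of Grambow, Pattanaik and Green gives the saddle point and the energies at ωB97X-D3/def2-TZVP: enthalpies in the gas phase, each side as the set optimised it. Ours, at B3LYP-D3(BJ)/def2-SVP on the set's geometries, are the bond orders (Wiberg, IAO basis), the IAO charges and any energy named at that level. The set checked that the motion of the imaginary mode fits the bonds that change, and it reports no path followed down from the saddle point.

Solution. What must be known at the beginning is which bonds change, and the drawn structures say it. In the reactant `[H]/[N:1]=[CH:6]/OC1CC1` H6 is bonded to C6, which also bears the cyclopropyloxy group and a double bond to N1. In the product `[NH2:1][C-:6]=[O+]C1CC1` the former H6 is bonded to N1. So C6-H6 breaks and N1-H6 forms, and N1, C6 and H6 make a ring of three atoms at the saddle point.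

What would one guess without a calculation? The forecaster pictured H6 bridging the two neighbouring atoms in a tight ring. The forecaster reasoned that such an arrangement should be costly and that the divalent carbon of the product should lie above the reactant. It reasoned that the oxygen should help the carbon somewhat and that the cyclopropane ring should be a spectator. For the lengths it expected the breaking bond to be stretched, and it expected the forming bond to be short.

How high is the climb? The calculation gives a barrier of 67.7 kcal/mol above the reactant. On the barrier: the blind forecast of 75.0 kcal/mol for the barrier was 7.3 kcal/mol too high. What lies on the other side? The calculation gives a reaction energy of 20.6 kcal/mol. For the way back it gives a 47.1 kcal/mol reverse barrier above the product.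

Where does H6 stand at the saddle point? For reference the calculation gives a C6-H6 distance of 1.10 Å in the reactant and an N1-H6 distance of 1.00 Å in the product. The saddle point shows N1-H6 at 1.28 Å and C6-H6 at 1.26 Å at the transition state. On the forming bond: the forecast of 1.30 Å for N1-H6 was 0.02 Å too long, which counts as a hit. On the breaking bond: the forecast of 1.35 Å for C6-H6 was 0.09 Å too long, which counts as a hit.

How much bonding do these lengths carry? The calculation gives a bond order of 0.36 for N1-H6 and a bond order of 0.52 for C6-H6. On the position of the saddle point: on average the two forming and breaking bonds stand at 40% of their change in bond order, and the saddle point is early. Is the motion there that of the hydrogen? The calculation gives a single imaginary frequency of 1811i cm-1.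

The answer: a barrier of 67.7 kcal/mol above the reactant at ωB97X-D3/def2-TZVP; N1-H6 at 1.28 Å and C6-H6 at 1.26 Å at the transition state.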